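Let us begin with what the forecaster could see: the two structures, the bonds that change, the level, the medium and what was asked. What it could not see is any number of the calculation. So we put the same drawing on the board and read it slowly: `[CH2:6]=[N+:8]=[N-:1].Cc1ccc(C[C:4]#[CH:2])cc1>>Cc1ccc(C[C:4]2=[CH:2][N:1]=[N:8][CH2:6]2)cc1`.

As drawn, from left to right, this step is a 1,3-dipolar cycloaddition of a diazo compound to an alkyne.

Here partner A is `[CH2:6]=[N+:8]=[N-:1]`, which bears N1, C6 and N8, and partner B is `[CH:2]#[C:4]Cc1ccc(C)cc1`, which bears C2 and C4. On partner A, C6 is a methylene end, double-bonded to the central nitrogen N8, and N1 is the terminal nitrogen with the formal negative charge. On partner B, C4 and C2 share the triple bond. C2 carries a hydrogen, and C4 carries the methylene group that leads to the benzene ring with its methyl group. Two bonds form, C6-C4 and N1-C2. C6-N8 drops to a single bond. The new ring has five atoms, and the drawn product has a double bond between C4 and C2 and another between N1 and N8.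

Now the forecaster's reasoning, from those drawings alone. The forecaster reasoned that this arrangement would be the less comfortable one, with the dipole carbon going to the substituted alkyne carbon C4. It thought that the larger orbital coefficient of the alkyne would lie on the terminal carbon C2, where the dipole carbon would prefer to bond. The forecaster judged the benzyl group to be only weakly donating through its methylene, so the alkyne should behave almost like an unactivated terminal alkyne. Strong polarisation would be absent, and a barrier somewhat above that of a plain addition of this dipole to an alkyne was to be expected. The forecaster expected the C6-C4 contact to be slightly stretched. Both forming bonds should stay long relative to their final values. The forecaster concluded that the transition state would resemble the separated reactants more than the product, and that it would be early.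

Let us turn to the calculation, and to energies. We fix the convention once: energies are given in free energy (harmonic, 1 atm) at ωB97M-V/def2-TZVP//B3LYP-D3(BJ)/def2-SVP in the gas phase and a barrier is counted from the complex of the two partners, unless something else is named. How high is the climb? In the calculation it comes out as a barrier of 23.4 kcal/mol at ωB97M-V/def2-TZVP//B3LYP-D3(BJ)/def2-SVP in the gas phase, in free energy (harmonic, 1 atm), above the complex of the two partners. The blind forecast of 25.0 kcal/mol for the barrier in free energy (harmonic, 1 atm) above the complex of the two partners at ωB97M-V/def2-TZVP//B3LYP-D3(BJ)/def2-SVP in the gas phase was 1.6 kcal/mol too high, which counts as a hit. Set beside that climb stands a reaction energy of -44.8 kcal/mol at ωB97M-V/def2-TZVP//B3LYP-D3(BJ)/def2-SVP in the gas phase, in free energy (harmonic, 1 atm), between the minima at the two ends of the path.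

What do the two forming bonds measure at the saddle point? The optimised structure has C6-C4 at 2.23 Å at the transition state. The forecast of 2.30 Å for C6-C4 was 0.07 Å too long, which counts as a hit. The other contact in that structure is N1-C2 at 2.34 Å. The forecast of 2.42 Å for N1-C2 was 0.08 Å too long, which counts as a hit. In the finished ring we find C6-C4 at 1.49 Å at the product end of the path and N1-C2 at 1.43 Å.

Next we write the frontier orbitals of the two partners on the board. Partner A has the HOMO of partner A at -6.1 eV at B3LYP-D3(BJ)/def2-SVP and the LUMO of partner A at -1.4 eV at B3LYP-D3(BJ)/def2-SVP. Partner B has the HOMO of partner B at -6.5 eV at B3LYP-D3(BJ)/def2-SVP and the LUMO of partner B at -0.3 eV at B3LYP-D3(BJ)/def2-SVP. The gap from the HOMO of partner B to the LUMO of partner A at B3LYP-D3(BJ)/def2-SVP, 5.1 eV, is smaller than the gap from the HOMO of partner A to the LUMO of partner B at B3LYP-D3(BJ)/def2-SVP, 5.9 eV.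

Where does the charge go on the way up? We need one piece of bookkeeping here: the charges are IAO charges and the bond orders are of Wiberg's kind, in the IAO basis, at B3LYP-D3(BJ)/def2-SVP. At the carbon end of partner A we set C6 with a charge of -0.42 e at the reactant end of the path beside C6 with a charge of -0.30 e at the transition state. At its nitrogen end we set N1 with a charge of -0.16 e at the reactant end of the path beside N1 with a charge of -0.09 e at the transition state. On partner B the pairs are C4 with a charge of -0.03 e at the reactant end of the path with C4 with a charge of -0.05 e at the transition state, and then C2 with a charge of -0.23 e at the reactant end of the path with C2 with a charge of -0.27 e at the transition state. Counted by partner, partner A has given up 0.09 e of charge at the transition state, and partner B has taken up 0.09 e of charge at the transition state.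

Last on the board come the bond orders. The new contacts show C6-C4 with a bond order of 0.31 at the transition state and N1-C2 with a bond order of 0.26. Inside the partners we read C6-N8 with a bond order of 1.32, C4-C2 with a bond order of 2.56 and N8-N1 with a bond order of 2.30. C6-C4 has made 31% of its change in bond order, and N1-C2 has made 23% of its change in bond order. On average the two forming bonds stand at 27% of their change in bond order. Along the path the bonds change in one stage. On the position of the saddle point along the path, the blind forecast that the transition state would be early holds: the transition state is early.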